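`CC/[CH:9]=[CH:1]/[CH:5]=[CH2:8].N#C[C:4]#[CH:7]>>CC[C@@H:9]1[CH:1]=[CH:5][CH2:8][CH:7]=[C:4]1C#N`

`COB(OC)/[CH:9]=[CH:1]/[CH:5]=[CH2:8].N#C[C:4]#[CH:7]>>COB(OC)[C@H:9]1[CH:1]=[CH:5][CH2:8][CH:7]=[C:4]1C#N`

As drawn, from left to right, either reaction is a Diels-Alder reaction with an alkyne as the dienophile.

The ethyl member and the dimethoxyboryl member share the same alkyne and the same four-carbon diene chain. The alkyne is a three-carbon nitrile: C7 carries a hydrogen, and C4 carries the cyano group. The diene chain runs C9, C1, C5, C8, and C8 is a methylene end. In each reaction two bonds form, C8-C7 and C9-C4, and a ring of six atoms closes. No bond breaks outright. C1-C9 and C8-C5 drop to single bonds, C5-C1 rises to a double bond, and C7-C4 drops to a double bond. The one change is the group on C9, an atom that gains a bond: the ethyl member has an ethyl group there, and the dimethoxyboryl member has a boron atom bonded to C9 and carrying two methoxy groups. Each product is a six-membered carbon ring with double bonds C5-C1 and C7-C4, a methylene at C8, the cyano group on C4, and C9 as a ring carbon bearing one hydrogen and the changed group.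

Either member's barrier starts from the separated molecules; no lower barrier is named where the two lie within 1.0 kcal/mol; the geometries come from B3LYP-D3(BJ)/def2-SVP for both levels; the numbers compared are electronic energies in the gas phase.

At B3LYP/def2-SVP the barrier is 17.7 kcal/mol for the ethyl member and 20.4 kcal/mol for the dimethoxyboryl member: the two lie 2.7 kcal/mol apart, and the ethyl member has the lower barrier.

At B3LYP-D3(BJ)/def2-SVP the calculation gives 10.2 kcal/mol for the ethyl member and 11.1 kcal/mol for the dimethoxyboryl member, a gap of 0.9 kcal/mol: too close to call.

The barriers move by -7.5 kcal/mol for the ethyl member and by -9.3 kcal/mol for the dimethoxyboryl member between B3LYP/def2-SVP and B3LYP-D3(BJ)/def2-SVP; the dimethoxyboryl member's barrier less the ethyl member's makes a gap of +2.7 kcal/mol before the change and of +0.9 kcal/mol after, a move of 1.8 kcal/mol.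

For the 215 pairs counted in this class, which 239 reactions make up, a gap moves by 0.4 kcal/mol in the median where a barrier moves by 8.9 kcal/mol (sizes alone), and by 1.2 kcal/mol or less in eight pairs of ten; where the gap is called at B3LYP/def2-SVP, in 133 pairs, the order holds at B3LYP-D3(BJ)/def2-SVP in 114, turns in none and is too close to call in 19; the class's count takes in this pair too.

When a further pair of the class is taken up, the gap at B3LYP/def2-SVP stands for the gap at B3LYP-D3(BJ)/def2-SVP, give or take 1.2 kcal/mol in eight cases of ten; the barriers themselves move at least twice as far: 8.9 kcal/mol in the median against 0.4 kcal/mol; none of these numbers says how accurate either level is.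

Here the gap moves by 1.8 kcal/mol, which is beyond the allowance of 1.2 kcal/mol; the pair's order, called at B3LYP/def2-SVP, comes too close to call at B3LYP-D3(BJ)/def2-SVP.

How often such an estimate holds was counted on some computed cases of the class; for further cases it may hold less often.

On the same geometries the more reliable ωB97M-V/def2-TZVP gives barriers of 18.4 kcal/mol for the ethyl member and 18.2 kcal/mol for the dimethoxyboryl member.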